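The diene `Br[c:1]1o[cH:7][cH:6][cH:4]1` and the dienophile `O=C/[CH:8]=[CH:3]/C(F)(F)F` can combine along four paths, and what differs between these paths is how the reacting ends are paired and whether the path bears the name exo or endo. The diene carries bromine on C1, next to the ring oxygen, and C7 is the other carbon bonded to that oxygen; C4 and C6 complete the ring. The dienophile bears the aldehyde group on C8 and the trifluoromethyl group on C3. On every path two new carbon-carbon bonds form, and the reacting atoms make a ring of six atoms at the transition state. In the same step, C4-C6 rises to a double bond, while C1-C4, C6-C7 and C8-C3 each drop to a single bond.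

The ortho paths join C1 to C8 and C7 to C3, as in `Br[c:1]1o[cH:7][cH:6][cH:4]1.O=C/[CH:8]=[CH:3]/C(F)(F)F>>O=C[C@H:8]1[C@@:1]2(Br)O[C@H:7]([CH:6]=[CH:4]2)[C@@H:3]1C(F)(F)F`. The meta paths join C1 to C3 and C7 to C8, as in `Br[c:1]1o[cH:7][cH:6][cH:4]1.O=C/[CH:8]=[CH:3]/C(F)(F)F>>O=C[C@H:8]1[C@H:7]2O[C@:1](Br)([CH:4]=[CH:6]2)[C@@H:3]1C(F)(F)F`. Each pairing comes under both names, with the same bonds and a different product: the exo ortho path ends in `O=C[C@@H]1[C@@H](C(F)(F)F)[C@H]2C=C[C@]1(Br)O2`, the exo meta path in `O=C[C@H]1[C@@H]2C=C[C@@](Br)(O2)[C@@H]1C(F)(F)F`, the endo meta path in `O=C[C@@H]1[C@@H]2C=C[C@@](Br)(O2)[C@H]1C(F)(F)F` and the endo ortho path in `O=C[C@H]1[C@H](C(F)(F)F)[C@H]2C=C[C@]1(Br)O2`. Two questions stand open. How far has each new bond come at each transition state? How high is each barrier?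

How far a bond has come is read from its bond order, and bond orders are Wiberg bond orders in the IAO basis and charges are IAO charges, at B3LYP-D3(BJ)/def2-SVP. For the energies, the level is ωB97M-V/def2-TZVP//B3LYP-D3(BJ)/def2-SVP in the gas phase and the energies are given in electronic energy, unless something else is named; a barrier is counted from the separated molecules.

The exo ortho path comes up for inspection now. C1-C8 has made 27% of its change in bond order at the transition state of the exo ortho path, and C7-C3 has made 56% of its change in bond order. This path has a barrier of 15.6 kcal/mol in electronic energy above the separated molecules at ωB97M-V/def2-TZVP//B3LYP-D3(BJ)/def2-SVP in the gas phase on the exo ortho path.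

Next is the exo meta path, with the ends paired the other way. C1-C3 has made 52% of its change in bond order at the transition state of the exo meta path, and C7-C8 has made 36% of its change in bond order. Here the calculation finds a barrier of 15.9 kcal/mol in electronic energy above the separated molecules at ωB97M-V/def2-TZVP//B3LYP-D3(BJ)/def2-SVP in the gas phase on the exo meta path.

The endo meta path keeps this pairing. C1-C3 has made 50% of its change in bond order at the transition state of the endo meta path, and C7-C8 has made 40% of its change in bond order. It comes to a barrier of 18.6 kcal/mol in electronic energy above the separated molecules at ωB97M-V/def2-TZVP//B3LYP-D3(BJ)/def2-SVP in the gas phase on the endo meta path.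

The endo ortho path returns to the pairing of C1 with C8. C1-C8 has made 24% of its change in bond order at the transition state of the endo ortho path, and C7-C3 has made 57% of its change in bond order. The path shows a barrier of 14.8 kcal/mol in electronic energy above the separated molecules at ωB97M-V/def2-TZVP//B3LYP-D3(BJ)/def2-SVP in the gas phase on the endo ortho path.

Now the two ortho paths side by side. The barrier in electronic energy above the separated molecules at ωB97M-V/def2-TZVP//B3LYP-D3(BJ)/def2-SVP in the gas phase of the endo ortho path and that of the exo ortho path lie 0.8 kcal/mol apart, which counts as about the same. On that pair, the endo ortho path and the exo ortho path lie too close to name a winner. Each meta path can then be set beside the endo ortho path. Going from the endo ortho path to the exo meta path raises the barrier in electronic energy above the separated molecules at ωB97M-V/def2-TZVP//B3LYP-D3(BJ)/def2-SVP in the gas phase by 1.1 kcal/mol, from 14.8 kcal/mol to 15.9 kcal/mol. Going from the endo ortho path to the endo meta path raises the barrier in electronic energy above the separated molecules at ωB97M-V/def2-TZVP//B3LYP-D3(BJ)/def2-SVP in the gas phase by 3.8 kcal/mol, from 14.8 kcal/mol to 18.6 kcal/mol. Within the meta pair, the barrier in electronic energy above the separated molecules at ωB97M-V/def2-TZVP//B3LYP-D3(BJ)/def2-SVP in the gas phase on the endo meta path, 18.6 kcal/mol, is higher than that on the exo meta path, 15.9 kcal/mol. The series as a whole covers a range of 3.8 kcal/mol between the lowest and the highest value of the barrier in electronic energy above the separated molecules at ωB97M-V/def2-TZVP//B3LYP-D3(BJ)/def2-SVP in the gas phase in the series.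

Which new bond has come further in these structures? At the transition state of the endo ortho path, C1-C8 is less advanced than C7-C3, and at the transition state of the exo ortho path, C1-C8 is less advanced than C7-C3. On the meta side, at the transition state of the exo meta path, C7-C8 is less advanced than C1-C3. And where along the reaction do the saddle points stand? The transition state is central in all four paths.

The four products remain. In rising order of the reaction energy in electronic energy between the separate, relaxed molecules of the two sides at ωB97M-V/def2-TZVP//B3LYP-D3(BJ)/def2-SVP in the gas phase: the endo ortho path, -18.8 kcal/mol; the exo ortho path, -17.5 kcal/mol, and the exo meta path, -16.9 kcal/mol, about the same; the endo meta path, -15.6 kcal/mol. Does the reaction energy go along with the barrier here? Among the four paths, in every pair that differs in both, the lower barrier in electronic energy above the separated molecules at ωB97M-V/def2-TZVP//B3LYP-D3(BJ)/def2-SVP in the gas phase goes with the lower reaction energy between the separate, relaxed molecules of the two sides.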